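`Cl/[CH:8]=[CH:4]/[CH:5]=[CH2:6].C[N:2]=[O:7]`

Chlorine sits on C8, one terminal carbon of the diene, and a methyl group sits on N2, the nitrogen of the partner, in `Cl/[CH:8]=[CH:4]/[CH:5]=[CH2:6].C[N:2]=[O:7]>>C[N:2]1[C@H:8](Cl)[CH:4]=[CH:5][CH2:6][O:7]1`. The step drawn here, read from left to right, is a hetero-Diels-Alder reaction of a diene with a heterodienophile. The left side holds two molecules: the chlorinated diene `[CH2:6]=[CH:5]/[CH:4]=[CH:8]/Cl`, a four-carbon chain running C8, C4, C5, C6, and nitrosomethane `C[N:2]=[O:7]`, in which N2 and O7 are the reacting atoms. C6, the other terminal carbon of the chain, is an unsubstituted methylene end. The right side holds one molecule, `C[N:2]1[O:7][CH2:6][CH:5]=[CH:4][C@H:8]1Cl`, a six-membered ring of N2, C8, C4, C5, C6 and O7. Two bonds form: C8-N2 joins the chlorine-bearing carbon to nitrogen, and C6-O7 joins the methylene end to oxygen. Three double bonds are gone: C8-C4, C5-C6 and N2-O7 each drops to a single bond. C4-C5 rises to a double bond. C8 is drawn as a stereocentre in the product. For both reaction energies the reactant side's energy is taken off the product side's: a difference between the separate, relaxed molecules of the two sides; the class is one in which two molecules become one; a single level serves throughout, B3LYP-D3(BJ)/def2-SVP in the gas phase, for geometries and harmonic frequencies too. This step's reaction energy is -41.0 kcal/mol in electronic energy and -35.3 kcal/mol with zero-point energy: a correction of +5.7 kcal/mol. Every vibration keeps some energy even at absolute zero, its zero-point energy; where two molecules join, part of their translation and rotation turns into new vibrations, which add to the product side's zero-point energy. Class aside, over 22,029 computed steps in which two molecules become one, none larger than 28 non-hydrogen atoms, around a median of +4.5 kcal/mol, four in five of the corrections lie from +3.4 kcal/mol to +5.6 kcal/mol; so a step of no known class is estimated by its electronic reaction energy plus 4.5 kcal/mol, with 1.1 kcal/mol as the margin. That count is mostly of cycloadditions, though, and a whole class of any kind can lie outside its margin. Within the class, over 648 counted steps, the correction has its median at +5.0 kcal/mol; +3.4 kcal/mol to +5.7 kcal/mol holds four of five; the step told here stands at the upper end of that range. On a further step of the class the estimate of the reaction energy with zero-point energy is its electronic reaction energy plus 5.0 kcal/mol, give or take 1.6 kcal/mol, that range's farthest reach from its median; both margins are on the correction between the two kinds of energy, neither on the level's own error. Here the rule by the count of molecules yields -36.5 kcal/mol and the calculation -35.3 kcal/mol: a gap of 1.2 kcal/mol, outside that rule's margin of 1.1 kcal/mol. Worked with the class's median, -41.0 kcal/mol plus 5.0 kcal/mol comes to -36.0 kcal/mol, 0.7 kcal/mol from the computed -35.3 kcal/mol, inside the class's margin of 1.6 kcal/mol; here the class's rule comes nearer.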